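How high is the barrier of the step `Cl[C:3](=[CH2:6])[CH:5]=[O:7].CO[C:4](C)=[CH2:1]>>CO[C@@:4]1(C)[O:7][CH:5]=[C:3](Cl)[CH2:6][CH2:1]1`, and what does its transition state look like?

The forecaster reasoned from the two structures that the conjugated unit running from C6 through C3 and C5 to O7 would take up the double bond between C1 and C4. As drawn, from left to right, this step is a hetero-Diels-Alder reaction of a heterodiene with an alkene. Partner A is `[CH2:6]=[C:3](Cl)[CH:5]=[O:7]`, which bears C3, C5, C6 and O7, and partner B is `[CH2:1]=[C:4](C)OC`, which bears C1 and C4. The product is `CO[C@:4]1(C)[CH2:1][CH2:6][C:3](Cl)=[CH:5][O:7]1`. C6-C1 and O7-C4 are its new bonds, and they close a six-membered ring. Within that ring C3-C5 rises to a double bond, while C6-C3, C5-O7 and C1-C4 each drop to a single bond. The chlorine stays on C3, and the methoxy and methyl groups stay on C4.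

The forecaster reasoned that the chlorine on C3 and the carbonyl would draw electron density out of partner A. It reasoned that this would lower the empty orbital of that partner and make C6 the electrophilic end. The forecaster expected the methoxy and methyl groups to push density onto C1, which would then be the nucleophilic end. It expected C4 to be the site that could carry positive charge. The forecaster concluded that C6-C1 should form far ahead of O7-C4. O7 would only loosely approach C4 at the transition state. From this one would expect an early transition state, with the double bonds of the reactants only partly lengthened. The C6-C1 distance was expected to be still open there, and the O7-C4 distance was expected to be much longer. The forecaster argued that the well-matched partners should keep the barrier down.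

The calculation locates the transition state as a structure with a single imaginary frequency of 382i cm-1. The reacting atoms form a ring of six atoms in an exo arrangement. Endo and exo go by the alkene's methyl group here, and not by its ether group. For the carbon-carbon bond, the optimised structure has C6-C1 measuring 1.90 Å at the transition state. The forecast of 2.10 Å for C6-C1 turned out 0.20 Å too long. The path carries on to C6-C1 measuring 1.53 Å at the product end of the path. The carbon-oxygen bond appears in the same structure with O7-C4 measuring 3.04 Å at the transition state. The forecast of 2.70 Å for O7-C4 turned out 0.34 Å too short. The path carries this bond on to O7-C4 measuring 1.45 Å at the product end of the path.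

The next question concerns the bonds themselves, and the charges are IAO charges and the bond orders are of Wiberg's kind, in the IAO basis, at B3LYP-D3(BJ)/def2-SVP. How far have the two new bonds come? The saddle point carries a C6-C1 bond order of 0.55 at the transition state and an O7-C4 bond order of 0.07. C6-C1 stands at 55% of its change in bond order, and O7-C4 stands at 8% of its change in bond order. On average the two forming bonds stand at 32% of their change in bond order. The blind forecast that the transition state would be early holds: the transition state is early. Around the ring, the same structure has a C3-C5 bond order of 1.28 at the transition state and a C6-C3 bond order of 1.33. The other two bonds of the drawn framework show a C5-O7 bond order of 1.60 and a C1-C4 bond order of 1.36. What form does the path take? The path runs in two stages through a single transition state, with no minimum between them. Of the stretching of the two forming bonds in the imaginary mode, C6-C1 makes up 97%.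

Which orbitals face each other across the smaller gap? The separated molecules have the HOMO of partner B at -6.0 eV at B3LYP-D3(BJ)/def2-SVP and the LUMO of partner A at -2.4 eV at B3LYP-D3(BJ)/def2-SVP. The gap from the HOMO of partner B to the LUMO of partner A at B3LYP-D3(BJ)/def2-SVP, 3.6 eV, is smaller than the gap from the HOMO of partner A to the LUMO of partner B at B3LYP-D3(BJ)/def2-SVP, 8.4 eV. Partner A has taken up 0.37 e of charge at the transition state, and partner B has given up 0.37 e of charge at the transition state.

Now the energy of the step: unless the sentence names something else, read every energy as electronic energy at ωB97M-V/def2-TZVP on geometries from B3LYP-D3(BJ)/def2-SVP in the gas phase and every barrier as measured from the separated molecules. From reactants to product, the calculation has a reaction energy that comes to -35.4 kcal/mol in electronic energy between the separate, relaxed molecules of the two sides at ωB97M-V/def2-TZVP//B3LYP-D3(BJ)/def2-SVP in the gas phase. What does reaching the saddle shape cost each partner? The electronic distortion energy of partner A at B3LYP-D3(BJ)/def2-SVP in the gas phase, 14.3 kcal/mol, and that of partner B, 13.4 kcal/mol, are about the same. Against that stands an electronic interaction energy of -20.3 kcal/mol between the two distorted partners at the transition state at B3LYP-D3(BJ)/def2-SVP in the gas phase. How high, finally, is the climb? One value for it is a barrier of 7.3 kcal/mol in electronic energy above the separated molecules at B3LYP-D3(BJ)/def2-SVP in the gas phase. The value that answers the question is a barrier of 16.0 kcal/mol in electronic energy above the separated molecules at ωB97M-V/def2-TZVP//B3LYP-D3(BJ)/def2-SVP in the gas phase. The blind forecast of 13.0 kcal/mol for the barrier in electronic energy above the separated molecules at ωB97M-V/def2-TZVP//B3LYP-D3(BJ)/def2-SVP in the gas phase turned out 3.0 kcal/mol too low.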